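On seeing the structures the forecaster thought of the ring before anything else. Let us put the step on the board as it is drawn: `O=[S@:6]1[CH2:2][CH:4]=[CH:1][C@@H:3](c2ccc(F)cc2)[O:8]1>>O=[S:6]=[O:8].Fc1ccc(/[CH:3]=[CH:1]\[CH:4]=[CH2:2])cc1`. As drawn, from left to right, this step is a retro-hetero-Diels-Alder loss of sulfur dioxide from a sultine to a diene.

We read the ring off the drawing. It has six atoms: S6, C2, C4, C1, C3 and O8. S6 carries a second oxygen outside the ring, C2 is a methylene end, C3 bears the fluorophenyl group, and C4 and C1 share the double bond. C2-S6 and C3-O8 are the two bonds that break, and the pieces leave as a diene and as sulfur dioxide. C4-C1 drops to a single bond. C2-C4 rises to a double bond, C1-C3 rises to a double bond, and O8-S6 rises to a double bond.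

Now we walk through the reasoning that came from those drawings alone. The forecaster reasoned that the open fragments lie higher in energy than the closed ring. The forecaster concluded that the transition state should look like the products and be late. The forecaster argued that the aryl group and the developing conjugation should stabilise C3 as the carbon-oxygen bond stretches. The forecaster reasoned that the aryl group would lower the cost of breaking the bonds, and it guessed a figure for the barrier on that ground. The forecaster expected the carbon-sulfur distance to be the longer of the two because sulfur is large. It guessed a distance for each breaking bond at the saddle point.

Let us turn to the calculation, beginning at the sulfur end of the ring. The optimised reactant has C2-S6 at 1.89 Å at the reactant end of the path. The saddle point, a true one with a single imaginary frequency of 365i cm-1, has C2-S6 at 2.25 Å at the transition state. The forecast of 2.50 Å for C2-S6 was 0.25 Å too long.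

We move over to the oxygen end, where the reactant shows C3-O8 at 1.45 Å at the reactant end of the path. The saddle point shows C3-O8 at 2.00 Å at the transition state. As for this distance, the forecast of 2.10 Å for C3-O8 was 0.10 Å too long, which counts as a hit.

What moves in that vibration at the saddle point? C2-S6 makes up 33% of the stretching of the two breaking bonds in the imaginary mode. C3-O8 makes up 67% of the stretching of the two breaking bonds in the imaginary mode.

Now the bonding. Bond orders are Wiberg bond orders in the IAO basis and charges are IAO charges, at B3LYP-D3(BJ)/def2-SVP. The two breaking bonds stand at C2-S6 with a bond order of 0.45 at the transition state and C3-O8 with a bond order of 0.37. Along the carbon chain the same structure carries C2-C4 with a bond order of 1.36, C4-C1 with a bond order of 1.50 and C1-C3 with a bond order of 1.32. In the departing sulfur unit we find O8-S6 with a bond order of 1.10.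

We can also put one atom's charge on the board at the reactant and at the saddle point. The reactant has -0.57 e on O8 at the reactant end of the path, and the saddle point has -0.70 e on O8 at the transition state.

How far along the path does this structure stand? C2-S6 has made 48% of its change in bond order, and C3-O8 has made 60% of its change in bond order. The two breaking bonds have made 54% of their change in bond order on average. The calculation also reports a synchronicity of 0.89 at the transition state. Along the path the bonds change in one stage. The blind forecast that the transition state would be late does not hold: the transition state is central.

That leaves the energies, so we write down the convention for them. The level is ωB97M-V/def2-TZVP//B3LYP-D3(BJ)/def2-SVP in the gas phase and the energies are given in electronic energy, unless something else is named; a barrier is counted from the minimum at the reactant end of the path. Between the two ends of the path we have a reaction energy in electronic energy between the minima at the two ends of the path at ωB97M-V/def2-TZVP//B3LYP-D3(BJ)/def2-SVP in the gas phase that comes to 4.2 kcal/mol.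

Does the medium shift the climb? Going from the gas phase to the SMD (solvation model based on density) continuum model of acetonitrile at B3LYP-D3(BJ)/def2-SVP, in electronic energy, moves the barrier, counted from the reactant at its lowest located minimum, by 0.4 kcal/mol, which counts as about the same. Going from the gas phase to the SMD (solvation model based on density) continuum model of toluene at B3LYP-D3(BJ)/def2-SVP, in electronic energy, moves the barrier, counted from the reactant at its lowest located minimum, by 0.2 kcal/mol, which counts as about the same.

Now the climb itself, level by level, on one set of structures. On the geometries optimised at B3LYP-D3(BJ)/def2-SVP, the saddle point's and those of the minima on both sides, the barrier in electronic energy above the minimum at the reactant end of the path in the gas phase comes to 17.6 kcal/mol at B3LYP-D3(BJ)/def2-SVP, 23.1 kcal/mol at PBE0-D3(BJ)/def2-SVP, 24.0 kcal/mol at ωB97X-D/6-311+G(d,p), 22.2 kcal/mol at ωB97X-D/def2-TZVP and 23.7 kcal/mol at ωB97M-V/def2-TZVP. The blind forecast of 23.0 kcal/mol for the barrier in electronic energy above the minimum at the reactant end of the path at ωB97M-V/def2-TZVP//B3LYP-D3(BJ)/def2-SVP in the gas phase was 0.7 kcal/mol too low, which counts as a hit.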